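What actually changes, atom by atom, when this open chain closes to a ring?

Begin with the drawing and with the groups on its reacting atoms: `CO/[C:8](=[N:1]\C)[N-:5][N+:2]#[C:4]C1OCCO1>>CO[c:8]1[n:1](C)[c:4](C2OCCO2)[n:2][n:5]1`.

The step drawn here, read from left to right, is a ring closure of an N-imidoyl nitrile imine to a 4H-1,2,4-triazole.

On the left side stands an open chain with two formal charges. C4 is the carbon end of the nitrile imine. It carries a dioxolane ring, attached through the ring carbon that lies between the two oxygens, and it is triply bonded to N2, which bears the positive charge. N2 is joined to N5, which bears the negative charge. N5 is bonded to C8, and C8 carries a methoxy group and a double bond to N1. N1, the other reacting atom, has a methyl group as its one substituent.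

On the right side stands a neutral molecule with a five-membered ring, made up of C4, N1, C8, N5 and N2. The one new bond is C4-N1, and no bond of the left side is gone. Written with localised bonds, the ring also differs in its bond orders. C4-N2 drops from a triple to a double bond. C8-N1 drops to a single bond. N5-C8 rises to a double bond.

All energies are electronic energies in the gas phase; one set of geometries, optimised at B3LYP-D3(BJ)/def2-SVP, serves both levels; reaction energies are differences between the reactant and the product, each at its lowest located minimum.

The reaction energy of this step is -54.3 kcal/mol at B3LYP/def2-SVP, -54.6 kcal/mol at B3LYP-D3(BJ)/def2-SVP: a shift of -0.3 kcal/mol.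

Over 65 counted steps of this class, the shift has its median at -2.8 kcal/mol; -3.2 kcal/mol to -1.8 kcal/mol holds eight of ten; this step, one of those counted, lies over that span.

With a further step of this class in hand, take 2.8 kcal/mol off its reaction energy at B3LYP/def2-SVP to estimate the one at B3LYP-D3(BJ)/def2-SVP, with a margin of 1.0 kcal/mol, as far as that span reaches from the median; the margin is on the shift between the two levels alone, not on how accurate either level is.

Worked on this step, -54.3 kcal/mol less 2.8 kcal/mol makes -57.1 kcal/mol; the calculation at B3LYP-D3(BJ)/def2-SVP has -54.6 kcal/mol; the two values lie 2.5 kcal/mol apart, outside the margin; taken over unchanged, the value at B3LYP/def2-SVP would lie 0.3 kcal/mol from the one at B3LYP-D3(BJ)/def2-SVP: closer than the rule's estimate. With the geometries unchanged, a better level, ωB97M-V/def2-TZVP, gives this step a reaction energy of -62.2 kcal/mol.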